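Two molecules are drawn. One is the amine `CC[CH:8]([NH2:4])[CH2:3]C`, in which C8 bears the amino group with N4 and H4, and two ethyl groups; the ethyl group that matters here is attached through C3. The other is the imine `[CH2:9]=[NH:5]`, a methylene end C9 doubly bonded to N5, which bears one hydrogen.

What has to happen to reach `[H]/[N:4]=[CH:8]/CC` and `C[CH2:3][CH2:9][NH2:5]`? C9-C3 forms and N5-H4 forms. C3-C8 breaks and H4-N4 breaks. C8-N4 rises to a double bond, and C9-N5 drops to a single bond. The reacting atoms H4, N4, C8, C3, C9 and N5 form a ring of six atoms at the transition state.

What would one expect from the structures alone? The forecaster reasoned that a saturated carbon moving through such a ring should cost more than a hydrogen would. It reasoned that the reaction energy would give no help, so the barrier was expected to be high. The forecaster thought that the hydrogen could move between the two nitrogen atoms with a small distortion. It reasoned that this shift would build negative charge on N4 and positive character on C9, and that this would push the ethyl group from C8 to C9. N5-H4 was therefore expected to change before C3-C8. The forecaster pictured the transition state at the carbon-carbon event, so it should be late. It concluded that the path would run in two stages through one transition state.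

Two conventions are needed for the walk along the path: energies are given in electronic energy at B3LYP-D3(BJ)/def2-SVP in the gas phase, unless something else is named, and a barrier is counted from the complex of the two partners. Further, by bond order is meant the Wiberg bond order in the IAO basis.

Where do the four bonds of the ring stand at a point near the reactant end? In the calculation, at 26% of the stretch of the path in which the bonds change the electronic energy at B3LYP-D3(BJ)/def2-SVP in the gas phase is 48.1 kcal/mol above the complex of the two partners, with C9-C3 at 2.52 Å (bond order 0.08), N5-H4 at 1.75 Å (0.11), C3-C8 at 2.13 Å (0.71), H4-N4 at 1.03 Å (0.80).

How high is the top of the path? The climb comes out as a barrier of 65.7 kcal/mol in electronic energy above the complex of the two partners at B3LYP-D3(BJ)/def2-SVP in the gas phase. Single points on the same geometries give a barrier of 75.5 kcal/mol in electronic energy above the complex of the two partners at ωB97M-V/def2-TZVP//B3LYP-D3(BJ)/def2-SVP in the gas phase. On the height, the blind forecast of 46.0 kcal/mol for the barrier in electronic energy above the complex of the two partners at B3LYP-D3(BJ)/def2-SVP in the gas phase lies 19.7 kcal/mol under the calculated value.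

Where does that top lie? The transition state lies at 55% of the stretch of the path in which the bonds change. As to its position, the blind forecast that the transition state would be late does not hold: judged by how far the bond changes have come, the transition state is central.

Do the bonds to hydrogen move independently of each other? The computed bond orders say that along the path H4-N4 and N5-H4 change together. Turning to the sequence of hydrogen and carbon events: the blind forecast that N5-H4 would change before C3-C8 along the path has the numbers near the reactant end leaning against it: they put C3-C8 ahead, though not by enough on every measure for a firm call.

The forecast that the path would run in two stages does not hold: the path runs in one stage.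

What is left to look at is the product end, where the ethyl group sits next to C9 and H4 next to N5: at 98% of the stretch of the path in which the bonds change the electronic energy at B3LYP-D3(BJ)/def2-SVP in the gas phase is 22.6 kcal/mol above the complex of the two partners, with C9-C3 at 1.77 Å (bond order 0.91), N5-H4 at 1.02 Å (0.83), C3-C8 at 2.69 Å (0.02), H4-N4 at 1.77 Å (0.10).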